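All the forecaster saw was the structures, the bonds that change, the level and the medium; it saw no number of the calculation. The reaction as drawn is `c1(n(Cc2c(cccc2)F)nc(-c2nc(c(F)[c:9](n2)[O-:5])C)c1)-c1ccon1.[CH3:4][Cl:2]>>n1c(n[c:9](c(c1C)F)[O:5][CH3:4])-c1cc(-c2nocc2)n(n1)Cc1ccccc1F.[Cl-:2]`. In the reactant O5 carries the negative charge and is bonded to ring carbon C9, which stands next to the ring carbon bearing fluorine. C4 is the methyl carbon of the chloromethane, bonded to Cl2. O5-C4 forms and C4-Cl2 breaks. In kind, the step is a substitution of halide by an aryloxide.

The forecaster reasoned that the charge on O5 would be shared into the ring through C9 and onto the ring nitrogens. It argued that the fluorine and the attached ring system would spread that charge further. The forecaster judged this anion to be a poor nucleophile for an oxygen anion. The forecaster pictured the two molecules held together by an ion-dipole attraction, and it expected part of that attraction to be given up at the saddle point. This delocalised anion should need a somewhat greater climb than a simple phenoxide. The forecaster reasoned that chloride and this anion would be leaving groups of similar quality, so the transition state should lie near the middle or slightly late. C4-Cl2 should be stretched clearly past its normal length, and O5-C4 should remain clearly longer than a finished ether bond.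

Behind the structures and energies stands a neural network potential named OrbMol v2. Counting starts at the complex of the two partners, with gas-phase electronic energy, where nothing else is named. The computation yields a 17.4 kcal/mol barrier. The blind forecast of 23.0 kcal/mol for the barrier came out 5.6 kcal/mol too high. A single starting conformer lies behind the barrier.

Now the bonds themselves. Bond orders (Wiberg) and charges are those of GFN2-xTB. The bond to chlorine comes with C4-Cl2 with a bond order of 0.50 in the transition state. Its length appears as C4-Cl2 measuring 1.81 Å at the reactant end and C4-Cl2 measuring 2.28 Å in the transition structure. The forecast of 2.17 Å for C4-Cl2 came out 0.11 Å too short.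

On the oxygen side, the computation shows C9-O5 with a bond order of 1.40 and O5-C4 with a bond order of 0.36. The ether bond appears as O5-C4 measuring 1.45 Å at the end of the path and O5-C4 measuring 2.03 Å in the transition structure. The guess of 1.93 Å for O5-C4 was 0.10 Å too short. The potential was built to copy ωB97M-V in def2-TZVPD.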